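`O=[C:3]1[CH:1]=[C:5](c2ccccn2)[C@@H:2]1F`

Let's start with what is on the board. We have a four-membered ring of C1, C3, C2 and C5. C3 is a carbonyl carbon, with its oxygen outside the ring. C2 is the one saturated carbon of the ring, and it carries a fluorine and a hydrogen. C5 is joined to C2 and to C1, and it bears a pyridyl group, attached through the pyridine carbon next to the ring nitrogen. C1 carries a hydrogen and is doubly bound to C5. The fluorine and the pyridyl group therefore sit on neighbouring atoms, and the carbonyl is bound to the fluorine-bearing carbon. Here is the step as drawn: `O=[C:3]1[CH:1]=[C:5](c2ccccn2)[C@@H:2]1F>>O=[C:3]=[CH:1]/[C:5](c1ccccn1)=[CH:2]\F`

The step drawn here, read from left to right, is an electrocyclic ring opening of a cyclobutenone to a vinylketene.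

Let's read across the arrow. C3-C2 breaks. C3-C1 rises to a double bond, C5-C2 rises to a double bond, and C1-C5 drops to a single bond. On the right, C3 is a ketene carbon, and C2 keeps its fluorine and hydrogen as the far end of a new carbon-carbon double bond at C5. Nothing on the drawing forms a bond between atoms that were apart.

Now we ask what someone would expect with these drawings alone. The forecaster reasoned that the carbonyl at C3 should lower the barrier, since the developing ketene would be stabilised. The forecaster mistakenly thought the fluorine on C2 would turn outward as the ring opens, and reasoned that this should stabilise the transition state; in the step as drawn the fluorine turns inward, ending cis to C1. It reasoned that the pyridyl group on C5 would stabilise the product and, to a lesser extent, the transition state. The forecaster concluded with one figure for the barrier from these arguments. The forecaster expected the step to release a good deal of energy on the way to the conjugated vinylketene. The transition state should then sit near the middle of the path, with C3-C2 lengthened and the ketene unfinished. The forecaster pictured a single motion of the ring atoms, so the path should run in one smooth stage.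

Before any energy goes on the board, we fix our terms. The level is B3LYP-D3(BJ)/def2-SVP in the gas phase and the energies are given in electronic energy, unless something else is named; a barrier is counted from the minimum at the reactant end of the path. The charges are IAO charges and the bond orders are of Wiberg's kind, in the IAO basis.

Where does C3-C2 stand at the start of the stretch? At 2% of the stretch of the path in which the bonds change the electronic energy at B3LYP-D3(BJ)/def2-SVP in the gas phase is 13.3 kcal/mol above the minimum at the reactant end of the path, with C3-C2 at 1.67 Å (bond order 0.84).

Let's move up to the top of the climb. Where does the saddle point fall? The transition state lies at 55% of the stretch of the path in which the bonds change. And what does the breaking bond look like there? At 55% of the stretch of the path in which the bonds change the electronic energy at B3LYP-D3(BJ)/def2-SVP in the gas phase is 34.0 kcal/mol above the minimum at the reactant end of the path, with C3-C2 at 2.12 Å (bond order 0.40). How does its progress compare along the path? C3-C2 reaches half of its change at 49% of the stretch of the path in which the bonds change.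

How high is this saddle point? The calculation gives a 34.0 kcal/mol barrier in electronic energy above the minimum at the reactant end of the path at B3LYP-D3(BJ)/def2-SVP in the gas phase. Beside it stands a 37.5 kcal/mol barrier in electronic energy above the minimum at the reactant end of the path at ωB97M-V/def2-TZVP//B3LYP-D3(BJ)/def2-SVP in the gas phase. On the height, the blind forecast of 27.0 kcal/mol for the barrier in electronic energy above the minimum at the reactant end of the path at B3LYP-D3(BJ)/def2-SVP in the gas phase lies 7.0 kcal/mol under the calculated value.

The blind forecast that the transition state would be central holds: judged by how far the bond changes have come, the transition state is central.

And the shape of the path? The forecast that the path would run in one stage holds: along the path the bonds change in one stage.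

We go on to the far side of the saddle and look at C3-C2 once more. At 94% of the stretch of the path in which the bonds change the electronic energy at B3LYP-D3(BJ)/def2-SVP in the gas phase is 22.1 kcal/mol above the minimum at the reactant end of the path, with C3-C2 at 2.46 Å (bond order 0.11). The point at 94% of that stretch is not the path's end: its energy stands 26.9 kcal/mol above the minimum at the product end of the path. The step has a reaction energy of -4.8 kcal/mol in electronic energy between the minima at the two ends of the path at B3LYP-D3(BJ)/def2-SVP in the gas phase.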